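Look at the board with me: `COC(=O)[N-:1]/[N+:7](C)=[N:8]/C.CC(=O)O[CH:9]=[CH2:2]>>COC(=O)[N:1]1[N:7](C)[N:8](C)[C@H:9](OC(C)=O)[CH2:2]1`. Two bonds have to be made, N8-C9 and N1-C2, and none has to be broken outright. What happens to the bonds already there? N8-N7 drops to a single bond, and C9-C2 drops to a single bond.

Now read the partners atom by atom. In `C/[N:8]=[N+:7](\C)[N-:1]C(=O)OC` you have a chain of three nitrogens. N7 stands in the middle, with a methyl group and the formal positive charge. N1 stands at one end, with a methoxycarbonyl group and the formal negative charge. N8 stands at the other end, with a methyl group and a double bond to N7. The other partner is the alkene `[CH2:2]=[CH:9]OC(C)=O`: C9 carries the acetoxy group through its oxygen, and C2 is the methylene end.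

Which carbon goes to which nitrogen? Read it off the product, `COC(=O)[N:1]1[CH2:2][C@@H:9](OC(C)=O)[N:8](C)[N:7]1C`: C9, with its acetoxy group, is bonded to N8, and C2 is bonded to N1. What kind of ring is that? It is a five-membered ring of N1, N7, N8, C9 and C2, with three nitrogens in a row and two carbons. Where have the formal charges gone? The product as drawn has none: each of the three nitrogens has three single bonds. You can see that both ends of the chain take a carbon, while N7 takes no new partner. The acetoxy group, the methoxycarbonyl group and the two methyl groups on nitrogen keep their own bonds. C9 is a stereocentre as drawn, with a hydrogen beside its acetoxy group. The transition state in the calculation has the endo shape.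

How high is the barrier to this step?

No structure was relaxed in a solvent: each number there rests on single points at the gas-phase geometries and is set against the gas phase; energies are electronic, at B3LYP-D3(BJ)/def2-SVP, the barrier counted from the complex of the two partners; 0.5 kcal/mol or less counts as about the same. The calculation finds a barrier of 17.6 kcal/mol in the gas phase. The conductor-like model raises the barrier by 2.0 kcal/mol in acetonitrile and raises it by 1.1 kcal/mol in toluene. SMD raises the barrier by 0.7 kcal/mol in acetonitrile and lowers it by 0.6 kcal/mol in toluene. Between the conductor-like model and SMD the barrier differs most for toluene: by 1.7 kcal/mol, SMD's being the lower. The charges are IAO charges. The labelled atoms as drawn are N1, N7 and N8 of the nitrogen chain and C9 and C2 of the alkene: at them N8-C9 forms, N1-C2 forms, N8-N7 drops to a single bond and C9-C2 drops to a single bond. The labelled atoms bear 0.33 e less charge, whatever its sign, at the transition state than at the reactant end of the path. In every 100 steps computed alike whose labelled atoms bear over 0.10 e less charge, signs aside, at the transition state, acetonitrile in the conductor-like model lowers the barrier in 31, raises it in 34 and leaves it about the same in 35: this step belongs to the 34 with the higher barrier; in SMD acetonitrile raises this step's barrier.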